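`Cl[C:3]1=[CH:2]C[CH:1]=[CH:9]1.C[Si](C)(C)C[CH:4]=[O:8]`

Chlorine sits on C3 of the five-membered ring of `Cl[C:3]1=[CH:2]C[CH:1]=[CH:9]1`, directly next to the ring carbon C2, and the ring methylene lies between C2 and C1. The double bonds C2-C3 and C9-C1 are joined through C3-C9. The aldehyde `C[Si](C)(C)C[CH:4]=[O:8]` carries a trimethylsilylmethyl group on its carbonyl carbon C4, and O8 is the only other atom of the reacting double bond.

Two new bonds must form between these molecules, and they can be paired in two ways. The meta pairing joins C2 to C4 and C1 to O8: `Cl[C:3]1=[CH:2]C[CH:1]=[CH:9]1.C[Si](C)(C)C[CH:4]=[O:8]>>C[Si](C)(C)C[C@@H:4]1[C@H:2]2C[C@H:1]([CH:9]=[C:3]2Cl)[O:8]1`. The para pairing joins C1 to C4 and C2 to O8: `Cl[C:3]1=[CH:2]C[CH:1]=[CH:9]1.C[Si](C)(C)C[CH:4]=[O:8]>>C[Si](C)(C)C[C@@H:4]1[C@H:1]2C[C@H:2]([C:3](Cl)=[CH:9]2)[O:8]1`. In both drawn products, C4-O8 drops to a single bond, C3-C9 rises to a double bond, and C2-C3 and C9-C1 each drop to a single bond. The chlorine stays on C3, the methylene remains a one-atom bridge between C1 and C2, and C4 and O8 form a two-atom bridge between the same carbons. The para product has O8 on C2, the carbon next to the chlorine-bearing C3, and the meta product has C4 there. Each pairing comes in an endo and an exo form with the same bonds, which makes four paths: endo meta, endo para, exo para and exo meta.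

The forecaster reasoned that the lone pairs of the chlorine would push electron density onto the adjacent end C2, and that C2 would be the better partner for the electrophilic carbon C4. The forecaster argued that the para pairing would set the oxygen lone pairs beside the polar carbon-chlorine bond, and that the two would repel each other. The forecaster reasoned that the silylmethyl group would find no stabilising overlap in the endo geometry and would meet repulsion from C3, C9 and the chlorine there. The forecaster expected that the meta paths would lie below the para paths, and that exo would lie below endo within each pairing.

The level is ωB97M-V/def2-TZVP//B3LYP-D3(BJ)/def2-SVP in the gas phase, the energies are given in electronic energy and a barrier is counted from the separated molecules, unless something else is named. The blind forecast that the barriers would rise in the order the exo meta path, the endo meta path, the exo para path and the endo para path does not hold: in rising order of the barrier in electronic energy above the separated molecules at ωB97M-V/def2-TZVP//B3LYP-D3(BJ)/def2-SVP in the gas phase: the endo meta path, 21.5 kcal/mol; the exo meta path, 22.6 kcal/mol; the endo para path, 24.3 kcal/mol; the exo para path, 25.4 kcal/mol.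

The transition states come next, and all four hold a ring of six reacting atoms. The transition state is central in all four paths. For the forming bonds, the bond orders are of Wiberg's kind, in the IAO basis, at B3LYP-D3(BJ)/def2-SVP. Along the meta pairing, the optimised structure has lengths of 1.97 Å for C2-C4 and 2.04 Å for C1-O8 at the transition state of the endo meta path, along with a synchronicity of 0.83 at the transition state of the endo meta path. There, the two forming bonds have made 46% of their change in bond order on average at the transition state of the endo meta path. The para pairing in its endo form shows lengths of 2.01 Å for C1-C4 and 2.00 Å for C2-O8 at the transition state of the endo para path, along with a synchronicity of 0.88 at the transition state of the endo para path. Here the two forming bonds have made 47% of their change in bond order on average at the transition state of the endo para path. Its exo form has lengths of 1.97 Å for C1-C4 and 2.06 Å for C2-O8 at the transition state of the exo para path, and the structure comes with a synchronicity of 0.83 at the transition state of the exo para path. In this case the two forming bonds have made 46% of their change in bond order on average at the transition state of the exo para path. The remaining structure has lengths of 1.93 Å for C2-C4 and 2.12 Å for C1-O8 at the transition state of the exo meta path, with a synchronicity of 0.76 at the transition state of the exo meta path. C2-C4 is further along than C1-O8 at the transition state of the exo meta path, and the two forming bonds have made 45% of their change in bond order on average at the transition state of the exo meta path.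

Now the two meta paths side by side: the barrier in electronic energy above the separated molecules at ωB97M-V/def2-TZVP//B3LYP-D3(BJ)/def2-SVP in the gas phase of the endo meta path lies 1.1 kcal/mol below that of the exo meta path. The endo meta path is favoured over the exo meta path, of the paths computed. Across the regiochemical fork, the barrier in electronic energy above the separated molecules at ωB97M-V/def2-TZVP//B3LYP-D3(BJ)/def2-SVP in the gas phase of the endo para path lies 2.8 kcal/mol above that of the endo meta path. The series as a whole spans a range of 3.9 kcal/mol between the lowest and the highest value of the barrier in electronic energy above the separated molecules at ωB97M-V/def2-TZVP//B3LYP-D3(BJ)/def2-SVP in the gas phase in the series.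

The products are the next question. In rising order of the reaction energy in electronic energy between the separate, relaxed molecules of the two sides at ωB97M-V/def2-TZVP//B3LYP-D3(BJ)/def2-SVP in the gas phase: the endo meta path, -10.0 kcal/mol, and the exo meta path, -9.8 kcal/mol, and the endo para path, -9.2 kcal/mol, and the exo para path, -9.1 kcal/mol, about the same.

A second pair of values stands beside these for the meta paths. One is a 17.0 kcal/mol barrier in electronic energy above the separated molecules at B3LYP-D3(BJ)/def2-SVP in the gas phase on the endo meta path. The other is an 18.3 kcal/mol barrier in electronic energy above the separated molecules at B3LYP-D3(BJ)/def2-SVP in the gas phase on the exo meta path.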